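Groups at the reacting atoms in `C=[C:5]([C:7](C)=O)/[C:4](C)=[CH:3]\C>>C=[C:5]=[C:4](C)[CH:3](C)[C:7](C)=O`: C5 holds an acetyl group through its carbonyl carbon C7 and also a methylene end, C4 holds a methyl group, and C3 holds a methyl group and one hydrogen. Its class: steps of two public data sets, computed anew, in which bonds between the same elements form, break and change their order in the same pattern. The reactant is a conjugated diene: one carbon-carbon double bond joins the methylene end to C5, the other joins C4 to C3, and the single bond C5-C4 lies between them. It is also a ketone, with C7 bearing a methyl group and its oxygen, and C5 as its third neighbour. Both sides of the arrow carry the same atoms, so the step is an isomerisation. Four bonds change, all among the four carbons C7, C5, C4 and C3. C7-C5 breaks and C7-C3 forms in the same step, so the acetyl group leaves C5 for C3, two atoms along the chain. C5-C4 rises to a double bond, and C4-C3 drops to a single bond. At the saddle point the reacting atoms C7, C5, C4 and C3 form a ring of four atoms. The product is an allene: the methylene carbon, C5 and C4 stand in a row joined by two double bonds, with C5 bearing no group of its own. C3 now bears the acetyl group beside its methyl group and its hydrogen, and the new ketone carbon neighbour is C3. Both barriers are electronic energies in the gas phase, counted from the minimum at the reactant end of the path, on geometries from B3LYP-D3(BJ)/def2-SVP. This step's barrier is 73.0 kcal/mol at B3LYP/def2-SVP and 71.7 kcal/mol at B3LYP-D3(BJ)/def2-SVP: it moves by -1.3 kcal/mol. For that change the class's median is -0.4 kcal/mol over 808 steps computed alike; eight of ten lie between -1.4 kcal/mol and +0.4 kcal/mol; this step lies inside that span. A small median move, -0.4 kcal/mol: what counts on a next step of this class computed alike is the allowance, 1.0 kcal/mol around the barrier at B3LYP/def2-SVP with the median added: it held in eight of ten or more of these steps. On this step itself 73.0 kcal/mol with the median added gives 72.6 kcal/mol, 0.9 kcal/mol from the 71.7 kcal/mol at B3LYP-D3(BJ)/def2-SVP: within that allowance; taken as it is, the barrier at B3LYP/def2-SVP misses that at B3LYP-D3(BJ)/def2-SVP by 1.3 kcal/mol; this step is itself among the 808 steps counted.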